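Which bonds change in the step `[F:8][C:6][F:2].FC(F)(F)[C:4]#[C:3]Oc1ccccc1>>FC(F)(F)[C:4]1=[C:3](Oc2ccccc2)[C@@:6]1([F:8])[F:2]`, which groups stand at the atoms that react, and what does its computed barrier say about a further step of its class?

As drawn, from left to right, this step is an addition of a singlet carbene to an alkyne (a cyclopropene forms).

The bonds to be made are C6-C4 and C6-C3, and the drawing shows no bond broken. Both new bonds end on C6, the carbene carbon of `[F:8][C:6][F:2]`, which is difluorocarbene. As drawn, C6 is neutral, bonded to F8 and F2 and to no other atom. The other molecule, `FC(F)(F)[C:4]#[C:3]Oc1ccccc1`, is an alkyne whose two triple-bonded carbons carry different groups. C4 bears a trifluoromethyl group, whose carbon holds three fluorines. C3 bears the oxygen of a phenoxy group, and that oxygen carries a benzene ring of six carbons. Neither C3 nor C4 carries a hydrogen. The product is `FC(F)(F)[C:4]1=[C:3](Oc2ccccc2)[C@@:6]1([F:8])[F:2]`, with a ring of three atoms, C3, C4 and C6. C4-C3, a triple bond in the alkyne, is a double bond in this ring. C6 now has four neighbours, two carbons and two fluorines, and stands as the one ring atom outside that double bond. The two ring bonds from C6 are single bonds. Each of the two alkyne carbons thereby goes from two neighbours to three.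

The geometries are those optimised in the gas phase, and a solvent model enters by single-point energies on them; one level serves throughout, B3LYP-D3(BJ)/def2-SVP, and the energies are electronic; as its zero a barrier has the separated molecules. For this step the calculation gives a barrier of 2.4 kcal/mol in the gas phase and of 3.2 kcal/mol in a conductor-like polarizable continuum model of toluene; that makes a shift of +0.8 kcal/mol. In the class as counted, 101 steps, eight of ten shifts lie from +0.5 kcal/mol to +1.0 kcal/mol, around a median of +0.7 kcal/mol; this step belongs to those counted and lies within that span. For a further step that belongs to this class, the estimate of the barrier in the conductor-like model of toluene is the value in the gas phase plus 0.7 kcal/mol; that estimate has a margin of 0.3 kcal/mol (so far does the span reach from its median); the margin is on the shift alone, not on how true the continuum model is. Worked through for this step, 2.4 kcal/mol plus 0.7 kcal/mol equals 3.1 kcal/mol, beside 3.2 kcal/mol computed in the conductor-like model of toluene; the gap, 0.1 kcal/mol, lies inside the margin; had nothing been added, 0.8 kcal/mol would lie between the two.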